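The question is what happens to the barrier of the cycloaddition `Fc1ccccc1[C:5]#[N+:4][S-:9].c1csc([CH:1]=[CH2:2])n1>>Fc1ccccc1[C:5]1=[N:4][S:9][C@H:1](c2nccs2)[CH2:2]1` when the group on C5 changes from 2-fluorophenyl to (methoxycarbonyl)methyl. In both reactions the alkene is `[CH2:2]=[CH:1]c1nccs1`, and the dipole carbon C5 bonds to C2, the methylene end of the vinyl group. S9 bonds to C1, the carbon that carries the thiazole ring. C5-C2 and S9-C1 form in the same step, C2-C1 drops to a single bond, and C5-N4 drops from a triple to a double bond. The group that changes stands directly on C5, an atom that gains a bond. In `Fc1ccccc1[C:5]#[N+:4][S-:9]` C5 carries a benzene ring with fluorine on the ring carbon next to the point of attachment. In `COC(=O)C[C:5]#[N+:4][S-:9]` C5 carries a methylene group, and that methylene bears the ester group.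

The forecaster reasoned that the saturated methylene would keep the ester group out of conjugation with the dipole. The alkyl-type dipole should then stay reactive and unstabilized. The forecaster argued that the 2-fluorophenyl ring would conjugate with C5 and stabilize the linear reactant. Bending toward the transition state should then need more energy, and part of that conjugation should be lost at C5. The forecaster thought that the fluorine would twist the ring and cost further conjugation. The forecaster expected the (methoxycarbonyl)methyl member to have the lower barrier, with a clear gap between the two.

For the energies, what follows is electronic energy at ωB97M-V/def2-TZVP on geometries from B3LYP-D3(BJ)/def2-SVP in the gas phase wherever nothing else is named, with each barrier counted from the separated molecules. Concerning the two barriers, the blind forecast that the (methoxycarbonyl)methyl member would have the lower barrier holds: the barrier in electronic energy above the separated molecules at ωB97M-V/def2-TZVP//B3LYP-D3(BJ)/def2-SVP in the gas phase for the (methoxycarbonyl)methyl member, 6.2 kcal/mol, is lower than that for the 2-fluorophenyl member, 7.7 kcal/mol. The blind forecast of 1.8 kcal/mol for the gap by which the (methoxycarbonyl)methyl member would lie below the other, both barriers taken in electronic energy above the separated molecules at ωB97M-V/def2-TZVP//B3LYP-D3(BJ)/def2-SVP in the gas phase, came out 0.3 kcal/mol too large, which counts as a hit. With the group on C5 exchanged, the barrier in electronic energy above the separated molecules at ωB97M-V/def2-TZVP//B3LYP-D3(BJ)/def2-SVP in the gas phase of the (methoxycarbonyl)methyl member lies 1.5 kcal/mol below that of the 2-fluorophenyl member. For comparison, the barrier in electronic energy above the separated molecules at B3LYP-D3(BJ)/def2-SVP in the gas phase for the 2-fluorophenyl member, 2.5 kcal/mol, is higher than that for the (methoxycarbonyl)methyl member, -0.7 kcal/mol.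

Now the two transition states. The bond to ask about next is C5-C2, the new bond at the atom that carries the group, and then S9-C1, the new bond at the other end of the dipole. By bond order is meant the Wiberg bond order in the IAO basis, by charge the IAO charge, at B3LYP-D3(BJ)/def2-SVP. In the optimised structures, the transition state is early in both members. In the calculation, the two members are about the same in the share of its change in bond order that C5-C2 has made, the share of its change in bond order that S9-C1 has made, the charge on C5, the charge on C2 and the charge on C1, all at the transition state. At the end of the step, the reaction energy in electronic energy between the separate, relaxed molecules of the two sides at ωB97M-V/def2-TZVP//B3LYP-D3(BJ)/def2-SVP in the gas phase for the (methoxycarbonyl)methyl member, -53.9 kcal/mol, is lower than that for the 2-fluorophenyl member, -51.1 kcal/mol.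

One reacting atom remains, S9, which bonds to C1. On this atom, the charge on S9 at the transition state of the (methoxycarbonyl)methyl member, 0.02 e, is more negative than that at the transition state of the 2-fluorophenyl member, 0.07 e. Does the charge on S9 at the transition state go along with the barrier here?

In this pair the lower barrier in electronic energy above the separated molecules at ωB97M-V/def2-TZVP//B3LYP-D3(BJ)/def2-SVP in the gas phase goes with the less positive charge on S9 at the transition state.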